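Begin with what the drawing shows. In `C/[N+:2]([CH2-:5])=[CH:6]\[C:4](C)=O`, the positively charged N2 carries a methyl group and lies between two carbons: C5, a bare methylene end with the formal negative charge, and C6, which bears one hydrogen and the acetyl carbon C4. The partner `C[C:1]#[CH:9]` is an alkyne with a methyl group on C1 and only a hydrogen on C9. In the product `C[N:2]1[CH2:5][CH:9]=[C:1](C)[C@H:6]1[C:4](C)=O` a five-membered ring has appeared. Two bonds form: C6-C1 is a new bond at the acetyl-bearing carbon, and C5-C9 is a new bond at the methylene end. In the saddle point that was located, the acetyl carbonyl group is s-cis to the reacting N2-C6 double bond.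

How high is the barrier? A sceptic asks back at once: which barrier, in which kind of energy, and counted from where? The convention comes before any value: unless something else is named, an energy here is an electronic energy at ωB97M-V/def2-TZVP on geometries from B3LYP-D3(BJ)/def2-SVP in the gas phase, and a barrier is counted from the separated molecules. On that footing the saddle point stands at a barrier of 6.3 kcal/mol in electronic energy above the separated molecules at ωB97M-V/def2-TZVP//B3LYP-D3(BJ)/def2-SVP in the gas phase.

What does the vibrational ground state add to this? With it included, the calculation gives a barrier of 7.6 kcal/mol in electronic energy with zero-point energy above the separated molecules at ωB97M-V/def2-TZVP//B3LYP-D3(BJ)/def2-SVP in the gas phase. And the thermal terms? The next kind of energy shows a barrier of 7.0 kcal/mol in enthalpy above the separated molecules at ωB97M-V/def2-TZVP//B3LYP-D3(BJ)/def2-SVP in the gas phase.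

Which quantity enters a rate expression? The free energy of activation is the free energy of the saddle point minus that of the chosen starting point. For this step it comes out as a barrier of 18.7 kcal/mol in free energy (harmonic, 1 atm) above the separated molecules at ωB97M-V/def2-TZVP//B3LYP-D3(BJ)/def2-SVP in the gas phase. As for the size of that move, going from electronic energy to free energy (harmonic, 1 atm) at B3LYP-D3(BJ)/def2-SVP in the gas phase raises the barrier, counted from the separated molecules, by 12.5 kcal/mol.

How are the softest vibrations handled? Treated in the other way, they leave a barrier of 19.1 kcal/mol in free energy (low modes after Grimme, 1 atm) above the separated molecules at ωB97M-V/def2-TZVP//B3LYP-D3(BJ)/def2-SVP in the gas phase. Which standard state is meant? Changing it turns the harmonic value into a barrier of 16.8 kcal/mol in free energy (harmonic, 1 M) above the separated molecules at ωB97M-V/def2-TZVP//B3LYP-D3(BJ)/def2-SVP in the gas phase. With both changes at once the result is a barrier of 17.2 kcal/mol in free energy (low modes after Grimme, 1 M) above the separated molecules at ωB97M-V/def2-TZVP//B3LYP-D3(BJ)/def2-SVP in the gas phase.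

One question is left: what do other levels make of the same geometries? Set side by side, keeping the structures of the saddle point and of the minima on both sides as B3LYP-D3(BJ)/def2-SVP gave them, the barrier in electronic energy above the separated molecules in the gas phase is 2.9 kcal/mol at B3LYP-D3(BJ)/def2-SVP, 1.7 kcal/mol at B3LYP-D3(BJ)/6-31G(d), 6.6 kcal/mol at M06-2X/def2-TZVP, 6.2 kcal/mol at ωB97X-D/6-311+G(d,p) and 6.3 kcal/mol at ωB97M-V/def2-TZVP. Against the geometry's own level, going from B3LYP-D3(BJ)/def2-SVP to B3LYP-D3(BJ)/6-31G(d)//B3LYP-D3(BJ)/def2-SVP, in electronic energy in the gas phase, lowers the barrier, counted from the separated molecules, by 1.2 kcal/mol. For the next functional, going from B3LYP-D3(BJ)/def2-SVP to M06-2X/def2-TZVP//B3LYP-D3(BJ)/def2-SVP, in electronic energy in the gas phase, raises the barrier, counted from the separated molecules, by 3.7 kcal/mol. Finally, going from B3LYP-D3(BJ)/def2-SVP to ωB97X-D/6-311+G(d,p)//B3LYP-D3(BJ)/def2-SVP, in electronic energy in the gas phase, raises the barrier, counted from the separated molecules, by 3.3 kcal/mol.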